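In `C/[C:1](C1OCCO1)=[S+:9]\[O-:3].O=C[CH:4]=[CH2:7]>>C[C@:1]1(C2OCCO2)[S:9][O:3][C@H:4](C=O)[CH2:7]1`, the bonds to be made are C1-C7 and O3-C4. C1-S9 drops to a single bond, and C7-C4 drops to a single bond. C1 carries a methyl group and a ring with two oxygen atoms, S9 bears the formal positive charge, and O3 bears the formal negative charge. C4 holds the formyl group, and C7 is the methylene end of the alkene. C1 joins C7 and O3 joins C4, so a ring closes through C1, S9, O3, C4 and C7. As drawn, from left to right, this step is a 1,3-dipolar cycloaddition of a sulfine (a thiocarbonyl oxide) to an alkene. At the saddle point the reacting atoms form a ring of five atoms, and its shape is exo, with the formyl group s-cis to the C7-C4 double bond. This saddle point and the minima on both sides were optimised at B3LYP-D3(BJ)/def2-SVP, and every other level here is a single point on those geometries. How high is the barrier, what is the reaction energy, and how far do the two numbers differ from level to level?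

The level is B3LYP-D3(BJ)/def2-SVP in the gas phase and the energies are given in electronic energy, unless something else is named; a barrier is counted from the separated molecules. For the saddle point, the calculation gives an 8.5 kcal/mol barrier in electronic energy above the separated molecules at B3LYP-D3(BJ)/def2-SVP in the gas phase. For the step as a whole, it arrives at a reaction energy of -42.2 kcal/mol in electronic energy between the separate, relaxed molecules of the two sides at B3LYP-D3(BJ)/def2-SVP in the gas phase.

The first single point replaces the functional and retains the basis set. It yields an 8.2 kcal/mol barrier in electronic energy above the separated molecules at PBE0-D3(BJ)/def2-SVP//B3LYP-D3(BJ)/def2-SVP in the gas phase. For the two sides of the reaction, it returns a reaction energy of -49.6 kcal/mol in electronic energy between the separate, relaxed molecules of the two sides at PBE0-D3(BJ)/def2-SVP//B3LYP-D3(BJ)/def2-SVP in the gas phase. In electronic energy in the gas phase, the change from B3LYP-D3(BJ)/def2-SVP to PBE0-D3(BJ)/def2-SVP//B3LYP-D3(BJ)/def2-SVP moves the barrier, counted from the separated molecules, by 0.3 kcal/mol, which counts as about the same.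

The second single point retains the functional of the geometry and replaces the basis set. Its result for the saddle point is an 18.0 kcal/mol barrier in electronic energy above the separated molecules at B3LYP-D3(BJ)/def2-TZVP//B3LYP-D3(BJ)/def2-SVP in the gas phase. The two sides are separated by a reaction energy of -23.9 kcal/mol in electronic energy between the separate, relaxed molecules of the two sides at B3LYP-D3(BJ)/def2-TZVP//B3LYP-D3(BJ)/def2-SVP in the gas phase. In electronic energy in the gas phase, the change from B3LYP-D3(BJ)/def2-SVP to B3LYP-D3(BJ)/def2-TZVP//B3LYP-D3(BJ)/def2-SVP raises the barrier, counted from the separated molecules, by 9.5 kcal/mol.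

A third single point stands on another basis set. The computed result is an 18.5 kcal/mol barrier in electronic energy above the separated molecules at B3LYP/6-31G(d)//B3LYP-D3(BJ)/def2-SVP in the gas phase. The step then comes out with a reaction energy of -31.7 kcal/mol in electronic energy between the separate, relaxed molecules of the two sides at B3LYP/6-31G(d)//B3LYP-D3(BJ)/def2-SVP in the gas phase. In electronic energy in the gas phase, the change from B3LYP-D3(BJ)/def2-SVP to B3LYP/6-31G(d)//B3LYP-D3(BJ)/def2-SVP raises the barrier, counted from the separated molecules, by 10.0 kcal/mol.

The fourth single point retains that basis set and brings in another functional. It delivers a 12.3 kcal/mol barrier in electronic energy above the separated molecules at M06-2X/6-31G(d)//B3LYP-D3(BJ)/def2-SVP in the gas phase. For the overall step, it produces a reaction energy of -51.0 kcal/mol in electronic energy between the separate, relaxed molecules of the two sides at M06-2X/6-31G(d)//B3LYP-D3(BJ)/def2-SVP in the gas phase. In electronic energy in the gas phase, the change from B3LYP-D3(BJ)/def2-SVP to M06-2X/6-31G(d)//B3LYP-D3(BJ)/def2-SVP raises the barrier, counted from the separated molecules, by 3.8 kcal/mol.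

The final single point pairs another functional with another basis set. The saddle point now stands at a 17.7 kcal/mol barrier in electronic energy above the separated molecules at ωB97X-D/6-311+G(d,p)//B3LYP-D3(BJ)/def2-SVP in the gas phase. The calculation closes the series with a reaction energy of -40.4 kcal/mol in electronic energy between the separate, relaxed molecules of the two sides at ωB97X-D/6-311+G(d,p)//B3LYP-D3(BJ)/def2-SVP in the gas phase. In electronic energy in the gas phase, the change from B3LYP-D3(BJ)/def2-SVP to ωB97X-D/6-311+G(d,p)//B3LYP-D3(BJ)/def2-SVP raises the barrier, counted from the separated molecules, by 9.2 kcal/mol. Outside that comparison, ωB97M-V/def2-TZVP, which benchmarks usually find more accurate, gives this step a barrier of 21.0 kcal/mol and a reaction energy of -35.0 kcal/mol on the same geometries.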